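What happens to the bonds in the step `COC(=O)C[C:3]#[N+:9][S-:2].c1cc([CH:1]=[CH2:5])co1>>COC(=O)C[C:3]1=[N:9][S:2][CH2:5][C@@H:1]1c1ccoc1`, and how high is its barrier?

Two bonds have to be made, C3-C1 and S2-C5, and no bond has to break outright: C3-N9 goes from triple to double as drawn, and C1-C5 drops to a single bond. This list can be read off atom by atom. In `COC(=O)C[C:3]#[N+:9][S-:2]`, the atoms C3, N9 and S2 form a chain: C3 is triple-bonded to N9, N9 carries a formal positive charge, and S2, held to N9 by a single bond, carries a formal negative charge. The fourth bond of C3 goes to a methylene group, which leads on to a methyl ester. In `[CH2:5]=[CH:1]c1ccoc1`, C1 and C5 are the two alkene carbons: C1 bears the furan ring and one hydrogen, and C5 is the methylene end.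

Now the atoms as they end. C3 has a double bond to N9 and single bonds to C1 and the methylene group, which makes four bonds. N9 ends neutral, with a double bond to C3 and a single bond to S2. S2 ends neutral too, with two single bonds, to N9 and C5. C1 ends with four single bonds, to C3, C5, the furan ring and its hydrogen. The drawn product pairs C3 with C1 and S2 with C5, so the furan ring ends on the carbon next to C3 and the methylene end ends on sulfur.

The product, `COC(=O)CC1=NSC[C@@H]1c1ccoc1`, holds a five-membered ring of three carbons, one nitrogen and one sulfur. Its furan ring and its ester side chain come through unchanged, and its one stereocentre is the ring carbon that bears the furan. What remains is the height of this one step.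

Each number in a solvent rests on single points at the gas-phase geometries, in electronic energy at B3LYP-D3(BJ)/def2-SVP, and is set against the gas phase; the barrier is counted from the complex of the two partners; up to 0.5 kcal/mol counts as about the same. The calculation assigns this step a barrier of 13.2 kcal/mol in the gas phase. The conductor-like model raises the barrier by 0.8 kcal/mol in acetonitrile and raises it by 0.3 kcal/mol in toluene: the second counts as about the same as in the gas phase. SMD raises the barrier by 0.9 kcal/mol in acetonitrile and raises it by 0.7 kcal/mol in toluene. The conductor-like model and SMD lie within 0.5 kcal/mol of each other in the barrier, for each solvent. Charges are IAO charges. The labelled atoms are, as drawn, the carbon C3, the nitrogen N9 and the sulfur S2 of one partner and the alkene carbons C1 and C5 of the other; at them C3-C1 and S2-C5 form, C3-N9 goes from triple to double, and C1-C5 drops to a single bond. At the transition state the labelled atoms bear about as much charge, signs aside, as at the reactant end of the path. Take 100 steps computed alike whose labelled atoms bear about as much charge, signs aside, at the transition state: acetonitrile in the conductor-like model lowers the barrier in 46 of them, leaves it about the same in 36 and raises it in 18; this step is among the 18 with the higher barrier; in SMD acetonitrile raises this step's barrier.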